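Let us start with what stands on the board. One partner is `[CH:8]#[N+:7][CH2-:6]`: three heavy atoms in a row, C8 with one hydrogen at one end, N7 with a formal positive charge in the middle, and the methylene carbon C6 with a formal negative charge at the other end. The other partner is `COC[CH:3]=[CH2:2]`. Its double bond runs between C3 and the terminal methylene carbon C2, and C3 carries a methoxymethyl group; C2 carries hydrogens only.

The product is `COC[C@H:3]1[CH:8]=[N:7][CH2:6][CH2:2]1`. Reading it against the two partners, we see that C8-C3 forms and C6-C2 forms, so a five-membered ring closes. In that ring C3-C2 drops to a single bond, N7 is doubly bonded to C8, and the substituted carbon C3 ends up next to C8, with C2 next to C6. C3 is now a stereocentre that still holds the methoxymethyl group.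

Now we need energies, and we fix our convention: energies are given in electronic energy at B3LYP-D3(BJ)/def2-SVP in the gas phase, unless something else is named, and a barrier is counted from the separated molecules. The saddle point and the minima on both sides were optimised at B3LYP-D3(BJ)/def2-SVP, and every other level is a single point on those structures. What we want to know is this: how high is the barrier at the level of the geometries, and what does each of the other levels make of the same step?

For the barriers we can write the whole row on the board: keeping the structures of the saddle point and of the minima on both sides as B3LYP-D3(BJ)/def2-SVP gave them, the barrier in electronic energy above the separated molecules in the gas phase is 4.3 kcal/mol at B3LYP-D3(BJ)/def2-SVP, 5.6 kcal/mol at B3LYP-D3(BJ)/def2-TZVP and 6.8 kcal/mol at ωB97M-V/def2-TZVP.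

The reaction energies get a corner of their own. With the level of the geometries the calculation finds a reaction energy of -72.0 kcal/mol in electronic energy between the separate, relaxed molecules of the two sides at B3LYP-D3(BJ)/def2-SVP in the gas phase. Next to it we write a reaction energy of -66.9 kcal/mol in electronic energy between the separate, relaxed molecules of the two sides at B3LYP-D3(BJ)/def2-TZVP//B3LYP-D3(BJ)/def2-SVP in the gas phase. The third entry is a reaction energy of -77.3 kcal/mol in electronic energy between the separate, relaxed molecules of the two sides at ωB97M-V/def2-TZVP//B3LYP-D3(BJ)/def2-SVP in the gas phase.

How far does each single-point barrier stand from the one we began with? Taking the levels in the same order, going from B3LYP-D3(BJ)/def2-SVP to B3LYP-D3(BJ)/def2-TZVP//B3LYP-D3(BJ)/def2-SVP, in electronic energy in the gas phase, raises the barrier, counted from the separated molecules, by 1.3 kcal/mol. For the remaining level, going from B3LYP-D3(BJ)/def2-SVP to ωB97M-V/def2-TZVP//B3LYP-D3(BJ)/def2-SVP, in electronic energy in the gas phase, raises the barrier, counted from the separated molecules, by 2.5 kcal/mol.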